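What has to be made and broken, bond by bond, in `C=CC[N+:6](=[CH2:4])[O-:5].COC[C:7]#[CH:9]>>C=CC[N:6]1[CH2:4][C:7](COC)=[CH:9][O:5]1`, and how high is the barrier of this step?

As drawn, from left to right, this step is a 1,3-dipolar cycloaddition of a nitrone to an alkyne.

Two bonds have to be made: C4-C7 joins the methylene carbon of the nitrone to the substituted carbon of the alkyne, and O5-C9 joins the nitrone oxygen to the terminal carbon of the alkyne. Two drawn multiple bonds change as well: C4-N6 drops to a single bond, and C7-C9 goes from a triple to a double bond. N6 and O5 stay joined.

In the nitrone, N6 bears the formal positive charge and O5 the formal negative charge. Besides C4 and O5, N6 carries an allyl group, whose carbon-carbon double bond is drawn the same on both sides of the arrow. C4 is a methylene end with two hydrogens and no other substituent. The alkyne has two different ends: C9 bears one hydrogen, and C7 bears a methoxymethyl group. The nitrone also has two different ends, C4 and O5, so the drawn pairing is one of two possible: C4 goes to the substituted alkyne carbon and O5 to the terminal one.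

New in the product is a five-membered ring of N6, C4, C7, C9 and O5, with no formal charges. N6 is now a neutral ring nitrogen that keeps its allyl group, C4 is a ring methylene, and C7-C9 is the ring's double bond, with the methoxymethyl group on C7 and the hydrogen on C9.

Both barriers are electronic energies in the gas phase, counted from the separated molecules, on geometries from B3LYP-D3(BJ)/def2-SVP.

At B3LYP-D3(BJ)/def2-SVP this step's barrier is 5.4 kcal/mol, at B3LYP-D3(BJ)/def2-TZVP 10.6 kcal/mol: a move by +5.2 kcal/mol.

Over 194 steps of the class, computed alike, that change has a median of +4.6 kcal/mol; its middle eight tenths run from +3.8 kcal/mol to +5.4 kcal/mol: this step lies inside that span.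

What to allow for on a next step of this class computed alike: 0.8 kcal/mol around the barrier at B3LYP-D3(BJ)/def2-SVP with the class's median added, as in eight of ten or more of these steps.

On this step itself 5.4 kcal/mol with the median added gives 10.0 kcal/mol, 0.6 kcal/mol from the 10.6 kcal/mol at B3LYP-D3(BJ)/def2-TZVP: within that allowance.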